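A trimethylsilylmethyl group and a methyl group sit right beside the reacting atoms in this step: `C[Si](C)(C)C[C:8]1=[C:9](C)[C:6](=[O:5])[C:7](=[O:10])[O:3]1>>C[Si](C)(C)C[C:8]([C:9](C)=[C:6]=[O:5])=[O:3].[C-:7]#[O+:10]`. The step drawn here, read from left to right, is a loss of carbon monoxide from a furan-2,3-dione to an alpha-oxoketene.

The starting molecule is a five-membered ring of O3, C7, C6, C9 and C8. The trimethylsilylmethyl group stands on C8 and the methyl group on C9, and these two carbons share the ring's carbon-carbon double bond. C8 also carries the ring oxygen O3. Next to C9 lies C6, a ketone carbon bearing O5, and C6 is joined to C7, a lactone carbonyl carbon that bears O10 and is bonded to O3. Two bonds break, both at C7: O3-C7 and C7-C6. C7 departs with O10 as carbon monoxide, and C7-O10 rises to a triple bond. The other product is an open chain. O3-C8 rises to a double bond, which makes C8 a ketone carbon bearing the trimethylsilylmethyl group. C9-C8 drops to a single bond. C6-C9 rises to a double bond, so C9, with its methyl group, and C6, with O5, form the ketene end.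

The two barriers are taken from the reactant at its lowest located minimum; one level serves throughout, B3LYP-D3(BJ)/def2-SVP, for geometries and harmonic frequencies too; free energies are for an ideal gas at 1 atm, 298.15 K; in this class one molecule passes through the saddle point. Three terms lead from the electronic barrier to the free energy of activation: zero-point energy, thermal enthalpy, and minus the temperature times the entropy, each as a change. A correction of -2.8 kcal/mol leads from this step's barrier of 32.4 kcal/mol in electronic energy to 29.6 kcal/mol in free energy. By itself the entropy term is -0.9 kcal/mol: on one molecule's way to the saddle point, translation and nearly all rotation stay as they were. -4.1 kcal/mol is the median correction over 337 of the class's steps, and -4.5 kcal/mol to -3.2 kcal/mol holds four in five of them; the step told here lies over that range. For a further step of the class: its electronic barrier less 4.1 kcal/mol, margin 0.9 kcal/mol: enough in at least four of five counted steps. The rule's answer for this step is 28.3 kcal/mol, the calculated barrier 29.6 kcal/mol; they part by 1.3 kcal/mol: outside the margin.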